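Groups first, straight off the drawing: `COC(=O)[C:4](C(C)=O)=[N+:1]=[N-:3].FC(F)(F)[C:2]#[CH:7]>>COC(=O)[C@@:4]1(C(C)=O)[N:1]=[N:3][CH:7]=[C:2]1C(F)(F)F`. C4 is the diazo carbon of `COC(=O)[C:4](=[N+:1]=[N-:3])C(C)=O`: it carries a methyl ester group and an acetyl group, and it has no hydrogen. Beyond C4 stand N1 and N3, with the formal plus charge on N1 and the formal minus charge on N3, which is the terminal nitrogen. The other molecule, `[CH:7]#[C:2]C(F)(F)F`, is an alkyne with one substituent. C2 carries the trifluoromethyl group and C7 carries a single hydrogen, and these two carbons are joined by the triple bond.

As drawn, from left to right, this step is a 1,3-dipolar cycloaddition of a diazo compound to an alkyne.

Now the account of the step, atom by atom. The new bond C4-C2 forms between the diazo carbon and the alkyne carbon that bears the trifluoromethyl group. The new bond N3-C7 forms between the terminal nitrogen and the alkyne carbon that bears the hydrogen. Those are the two bonds that form, and no atom leaves: everything in the two molecules ends up in `COC(=O)[C@@]1(C(C)=O)N=NC=C1C(F)(F)F`.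

The product has a five-membered ring, made of three carbons and two nitrogens. Walking round it gives C4, N1, N3, C7, C2 and back to C4.

What the drawing of the product shows at each ring atom: C4 now has four neighbours, namely N1, C2, the ester carbon and the acetyl carbon. Both of its carbonyl groups stay where they were. C2 keeps the trifluoromethyl group and C7 keeps its hydrogen. C2-C7 is a triple bond in the alkyne and a double bond in the product, and C4-N1 is a double bond in the diazo compound and a single bond in the product. N1 and N3 are doubly bonded to each other in the product, with N3 also bound to C7, and the formal charges of the diazo group are gone.

So the ring carries its two carbonyl groups on one carbon, and the trifluoromethyl group on the ring carbon directly beside it. How far have C4-C2 and N3-C7 come at the saddle point, and where does that place this step among others of its class?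

Counted from the complex of the two partners, the energies are electronic, at B3LYP-D3(BJ)/def2-SVP in the gas phase; how far a bond has come is measured by the share made of its change in Wiberg bond order from end to end of the path. 23.6 kcal/mol is the barrier, -31.2 kcal/mol the reaction energy. At the saddle point C4-C2 measures 2.27 Å (bond order 0.30) and N3-C7 measures 2.09 Å (bond order 0.36). There the two forming bonds have come 32% of their way on the mean; in its class, 233 steps computed alike, the median is 27% and eight of ten lie between 23% and 30%: this step lies over the upper end of that span. Of these steps the half with a reaction energy of -44.0 kcal/mol or under has its saddle points at a median of 25%, the other half at 28%: in this class the bonds have come less far at the saddle points of the more downhill steps; this step is of the less downhill half. Beside two other classes computed alike, from the most downhill on, each with its median reaction energy and the median of how far the bonds have come at its saddle points: this step's class, 233 steps: -44.0 kcal/mol, 27%; a rearrangement of an isocyanide to a nitrile, 195 steps: -19.3 kcal/mol, 61%; a [1,7]-sigmatropic hydrogen shift, 67 steps: -3.7 kcal/mol, 49%. On a next step of this step's class allow for 4 points to either side of the class's median: eight of ten or more of its steps lie within that; less far the more downhill that next step is.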